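Take the molecule on the board, `C[Si:8](C)(C)[C@H:5]1[CH:6]=[CH:9][CH:7]=[C:1]1c1ccoc1`, and start with what you can read off it. C5 is the one saturated ring carbon, and it carries a hydrogen and the trimethylsilyl group, attached through Si8. Its two ring neighbours are C1 and C6. C1 carries the furyl group and stands in a double bond to C7. C6 carries a hydrogen and stands in a double bond to C9. A single bond between C9 and C7 completes the five-membered ring.

Where can the silicon go? It has two neighbouring carbons to reach, and that is the fork. Si8-C5 breaks on both paths. Path 2 is `C[Si:8](C)(C)[C@H:5]1[CH:6]=[CH:9][CH:7]=[C:1]1c1ccoc1>>C[Si:8](C)(C)[C@@:1]1(c2ccoc2)[CH:5]=[CH:6][CH:9]=[CH:7]1`. On that path Si8-C1 forms, C5-C6 and C7-C9 rise to double bonds, and C1-C7 and C9-C6 drop to single bonds. Path 1 is `C[Si:8](C)(C)[C@@H:5]1[CH:6]=[CH:9][CH:7]=[C:1]1c1ccoc1>>C[Si:8](C)(C)[C@H:6]1[CH:5]=[C:1](c2ccoc2)[CH:7]=[CH:9]1`. Here Si8-C6 forms, C5-C1 and C9-C7 rise to double bonds, and C6-C9 and C7-C1 drop to single bonds. The reactants drawn for the two paths are mirror images, but either enantiomer can take either path. Compare the two products at C1. On path 2 it holds both the silyl and the furyl group and has no ring double bond. On path 1 it keeps the furyl group and stands in a double bond to C5.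

What would you predict from these drawings alone? The forecaster reasoned that the furyl group would decide the comparison. The forecaster expected that silicon arriving at C1 would push against the furyl ring and twist it. It also reasoned that C1 would become a saturated centre and that the furyl ring would lose its conjugation with the diene. The forecaster argued that migration to C6 would leave the furyl ring conjugated with the ring double bonds. The forecaster thought that part of this advantage would carry into the barrier. The forecaster expected that path 1 would have the lower barrier by a margin that it also estimated.

For the energies, the level is ωB97M-V/def2-TZVP//B3LYP-D3(BJ)/def2-SVP in the gas phase and the energies are given in electronic energy, unless something else is named; a barrier is counted from the reactant at its lowest located minimum. On the order of the two barriers, the blind forecast that path 1 would have the lower barrier holds: the barrier in electronic energy above the reactant at its lowest located minimum at ωB97M-V/def2-TZVP//B3LYP-D3(BJ)/def2-SVP in the gas phase on path 1, 13.9 kcal/mol, is lower than that on path 2, 15.8 kcal/mol. The blind forecast of 2.5 kcal/mol for the gap by which path 1 would lie below the other, both barriers taken in electronic energy above the reactant at its lowest located minimum at ωB97M-V/def2-TZVP//B3LYP-D3(BJ)/def2-SVP in the gas phase, came out 0.6 kcal/mol too large, which counts as a hit.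

With both barriers on the table, path 1 is favoured over path 2, of the paths computed, and the barrier in electronic energy above the reactant at its lowest located minimum at ωB97M-V/def2-TZVP//B3LYP-D3(BJ)/def2-SVP in the gas phase of path 1 lies 1.9 kcal/mol below that of path 2.

What do the two transition states look like, then? To talk about them you need the vocabulary: bond orders are Wiberg bond orders in the IAO basis and charges are IAO charges, at B3LYP-D3(BJ)/def2-SVP. The transition state is central in both paths. Now take the silicon bridge on each path. At the transition state of path 2, Si8-C5 and Si8-C1 are about equally far along, and Si8-C5 and Si8-C6 are about equally far along at the transition state of path 1. Step back from those two bonds and look at each transition state as a whole. The two paths are about the same in the mean share of their change in bond order that the two forming and breaking bonds have made, the charge on Si8, the charge on C5 and the synchronicity, all at the transition state.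

Where, then, do they differ? Look at the carbon that receives the silicon on each path: the calculation has C1 with a charge of -0.09 e at the transition state of path 2 and C6 with a charge of -0.24 e at the transition state of path 1.

And what about the far end of each path, once you reach the two products? The reaction energy in electronic energy between the separate, relaxed molecules of the two sides at ωB97M-V/def2-TZVP//B3LYP-D3(BJ)/def2-SVP in the gas phase on path 1, 0.6 kcal/mol, is lower than that on path 2, 4.9 kcal/mol.

One comparison remains, from the method that supplied the geometries, and you can read it beside the barriers you have already seen. The barrier in electronic energy above the reactant at its lowest located minimum at B3LYP-D3(BJ)/def2-SVP in the gas phase on path 1, 15.5 kcal/mol, is lower than that on path 2, 17.7 kcal/mol.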